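What can be read off the drawing before any energy is asked for? The reactant `COC[C@H:3]([CH:2]=[CH2:7])[O:8][C:5](C)=[CH2:6]` carries a methoxymethyl group on C3, the carbon that also bears the vinyl group made of C2 and C7 and the ether oxygen O8. On the other side of O8 sits C5, which holds a methyl group and the methylene end C6. To reach `COC/[CH:3]=[CH:2]/[CH2:7][CH2:6][C:5](C)=[O:8]`, C6-C7 forms and O8-C3 breaks. C5-O8 rises to a double bond and C3-C2 rises to a double bond. C6-C5 drops to a single bond and C2-C7 drops to a single bond. At the transition state the reacting atoms form a ring of six atoms, and its shape is a boat.

What would one think of the energies from these structures alone? The forecaster reasoned that trading a carbon-oxygen single bond and a carbon-carbon double bond for a carbonyl group and a new carbon-carbon single bond should release energy. It reasoned that a methyl ketone and an internal trans alkene should add to that release. For the climb, the forecaster pictured a chair as the natural path and expected the boat to cost extra through eclipsing along the two changing bonds. It thought that the methyl group on C5 and the methoxymethyl group on C3 would meet across the boat and add to that cost.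

Before a number can mean anything, its convention has to be fixed: the level is ωB97M-V/def2-TZVP//B3LYP-D3(BJ)/def2-SVP in the gas phase and the energies are given in electronic energy, unless something else is named; a barrier is counted from the reactant at its lowest located minimum. How high, then, is the saddle point? The calculation finds a 35.1 kcal/mol barrier in electronic energy above the reactant at its lowest located minimum at ωB97M-V/def2-TZVP//B3LYP-D3(BJ)/def2-SVP in the gas phase. On the height of the climb, the blind forecast of 32.0 kcal/mol for the barrier in electronic energy above the reactant at its lowest located minimum at ωB97M-V/def2-TZVP//B3LYP-D3(BJ)/def2-SVP in the gas phase lies 3.1 kcal/mol under the calculated value. The blind forecast of -19.0 kcal/mol for the reaction energy in electronic energy between the separate, relaxed molecules of the two sides at ωB97M-V/def2-TZVP//B3LYP-D3(BJ)/def2-SVP in the gas phase lies 0.5 kcal/mol over the calculated value and counts as a hit.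

From where is the count taken? Counted along the path itself, the same saddle point stands for a 33.5 kcal/mol barrier in electronic energy above the minimum at the reactant end of the path at ωB97M-V/def2-TZVP//B3LYP-D3(BJ)/def2-SVP in the gas phase.

What do other levels make of the same geometries? Side by side, with the saddle point and the minima on both sides kept as optimised at B3LYP-D3(BJ)/def2-SVP, the barrier in electronic energy above the reactant at its lowest located minimum in the gas phase comes to 28.8 kcal/mol at B3LYP-D3(BJ)/def2-SVP, 26.8 kcal/mol at B3LYP-D3(BJ)/6-31G(d), 27.2 kcal/mol at B3LYP-D3(BJ)/def2-TZVP, 32.1 kcal/mol at PBE0-D3(BJ)/def2-SVP and 35.1 kcal/mol at ωB97M-V/def2-TZVP. Against the geometry's own level, going from B3LYP-D3(BJ)/def2-SVP to PBE0-D3(BJ)/def2-SVP//B3LYP-D3(BJ)/def2-SVP, in electronic energy in the gas phase, raises the barrier, counted from the reactant at its lowest located minimum, by 3.3 kcal/mol. For a change of basis set alone, going from B3LYP-D3(BJ)/def2-SVP to B3LYP-D3(BJ)/def2-TZVP//B3LYP-D3(BJ)/def2-SVP, in electronic energy in the gas phase, lowers the barrier, counted from the reactant at its lowest located minimum, by 1.6 kcal/mol.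

And a surrounding medium? For acetonitrile, going from the gas phase to the SMD (solvation model based on density) continuum model of acetonitrile at B3LYP-D3(BJ)/def2-SVP, in electronic energy, lowers the barrier, counted from the reactant at its lowest located minimum, by 1.6 kcal/mol. For toluene, going from the gas phase to the SMD (solvation model based on density) continuum model of toluene at B3LYP-D3(BJ)/def2-SVP, in electronic energy, moves the barrier, counted from the reactant at its lowest located minimum, by 1.0 kcal/mol, which counts as about the same.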